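`C/[N:6]=[N:8]\O.N[CH:5]=[O:7]`

Two bonds have to be made: N8-C5 forms between the hydroxyl-bearing nitrogen of `C/[N:6]=[N:8]\O` and the carbonyl carbon of `N[CH:5]=[O:7]`, and N6-O7 forms between the methyl-bearing nitrogen and the carbonyl oxygen. No bond of the drawn structures is cut outright. C5-O7 drops to a single bond, and N8-N6 drops to a single bond as well. The product `C[N:6]1[O:7][CH:5](N)[N:8]1O` holds all of these atoms in one small ring, with the amino group still on C5, the methyl group still on N6 and the hydroxyl group still on N8. At the saddle point the reacting atoms N8, C5, O7 and N6 form a ring of four atoms, each double bond lying across the other.

The saddle point and the minima on both sides of it were optimised at one level only, and every other level enters as a single point on those structures. For the bookkeeping, the level is B3LYP-D3(BJ)/def2-SVP in the gas phase and the energies are given in electronic energy, unless something else is named; a barrier is counted from the separated molecules. How high is the barrier for closing this ring at the level of the geometry? Here the optimised structures yield a barrier in electronic energy above the separated molecules at B3LYP-D3(BJ)/def2-SVP in the gas phase that comes to 72.3 kcal/mol.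

What does the barrier come to when other levels are applied to the same set of structures? The levels are taken one after another, beginning with the one whose name stands closest to that of the geometry's own. The single points there give a barrier in electronic energy above the separated molecules at B3LYP/def2-SVP//B3LYP-D3(BJ)/def2-SVP in the gas phase that comes to 76.5 kcal/mol. As a difference, set against B3LYP-D3(BJ)/def2-SVP, B3LYP/def2-SVP//B3LYP-D3(BJ)/def2-SVP raises the barrier, counted from the separated molecules, by 4.2 kcal/mol, both in electronic energy in the gas phase.

Next come the two levels that carry a different basis set in their names. What does each of them assign to this saddle point? The calculation finds a barrier in electronic energy above the separated molecules at M06-2X/def2-TZVP//B3LYP-D3(BJ)/def2-SVP in the gas phase that comes to 78.4 kcal/mol. For this level, set against B3LYP-D3(BJ)/def2-SVP, M06-2X/def2-TZVP//B3LYP-D3(BJ)/def2-SVP raises the barrier, counted from the separated molecules, by 6.1 kcal/mol, both in electronic energy in the gas phase. The remaining level leads to a barrier in electronic energy above the separated molecules at ωB97M-V/def2-TZVP//B3LYP-D3(BJ)/def2-SVP in the gas phase that comes to 76.1 kcal/mol. In this case, set against B3LYP-D3(BJ)/def2-SVP, ωB97M-V/def2-TZVP//B3LYP-D3(BJ)/def2-SVP raises the barrier, counted from the separated molecules, by 3.8 kcal/mol, both in electronic energy in the gas phase.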